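Student: How high does the barrier come out when the amino group and the aminooxy group of `C[C@H](CN)ON` swap carbons, and what does the saddle point look like?

Tutor: Let us begin where a forecaster began who saw only the drawn structures. The forecaster pictured a single event in which both groups bridge the two carbons at once. It reasoned that no charge-separated intermediate would be stabilised without a surrounding medium. The forecaster argued that two strong single bonds would have to weaken in one event, and it expected a barrier beyond those of ordinary substitutions. The forecaster thought the lone pair on the amino nitrogen would make it a reasonable migrating group. It reasoned that the nitrogen next to the oxygen should weaken the carbon-oxygen bond somewhat. The forecaster judged that the methyl group would help the bond to oxygen let go, and it thought these effects would change the barrier only slightly. The forecaster assumed that the two isomers would be almost equal in energy, so it expected a central transition state. Both forming bonds should then be stretched to about the same extent, and the forecaster guessed the carbon-nitrogen one would be a little longer than the carbon-oxygen one.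

Now read the structures yourself. In the labelled reaction `C[C@@H:3]([O:9]N)[CH2:4][NH2:7]>>C[C@H:3]([NH2:7])[CH2:4][O:9]N`, O9 sits on C3 and N7 on C4 in the reactant. In the product `C[C@H:3]([NH2:7])[CH2:4][O:9]N` the places are exchanged. C3-N7 forms and C4-O9 forms, while C3-O9 breaks and C4-N7 breaks. The four reacting atoms make a ring of four at the transition state.

What does that ring look like? The calculation gives 1.70 Å for C3-N7 and 2.24 Å for C4-O9 and 2.40 Å for C3-O9 and 1.66 Å for C4-N7 at the transition state. To ask how much bonding those distances carry we need a definition: the bond orders are of Wiberg's kind, in the IAO basis and the charges are IAO charges, at B3LYP-D3(BJ)/def2-SVP on the data set's geometries. The calculation gives a C3-N7 bond order of 0.65 at the transition state and a C4-N7 bond order of 0.70. For the oxygen it gives a C4-O9 bond order of 0.18 and a C3-O9 bond order of 0.14. The charges put -0.68 e on O9 and -0.44 e on N7. On how far each bond to oxygen has come: C3-O9 has made 88% of its change in bond order, and C4-O9 has made 17% of its change in bond order. Over all four bonds, on average the four forming and breaking bonds stand at 50% of their change in bond order, and the calculation gives a synchronicity of 0.67 at the transition state.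

Next the energies, and a convention for them: unless something else is named, an energy here is an electronic energy at B3LYP-D3/TZVP in the gas phase, and a barrier is counted from the reactant as the data set optimised it on its own. The RGD1 data set gives the energies, at B3LYP-D3/TZVP; ours, on the set's geometries, are the bond orders and charges, at B3LYP-D3(BJ)/def2-SVP; the set assigned the saddle point to this reaction with a trained classifier, and it reports no path followed from it at a DFT level. For the forward direction the calculation gives a barrier of 77.1 kcal/mol in electronic energy at B3LYP-D3/TZVP in the gas phase (above the reactant as the data set optimised it on its own). Between the two sides it gives a reaction energy in electronic energy at B3LYP-D3/TZVP in the gas phase (between the molecules of the two sides, each as the data set optimised it on its own) that comes to -0.1 kcal/mol. For the way back it gives a reverse barrier in electronic energy at B3LYP-D3/TZVP in the gas phase (above the product as the data set optimised it on its own) that comes to 77.1 kcal/mol.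

Now item by item. On the barrier: the blind forecast of 55.0 kcal/mol for the barrier in electronic energy at B3LYP-D3/TZVP in the gas phase (above the reactant as the data set optimised it on its own) was 22.1 kcal/mol too low. On the forming bond to nitrogen: the blind forecast of 2.05 Å for C3-N7 at the transition state was 0.35 Å too long. On the forming bond to oxygen: the forecast of 2.00 Å for C4-O9 was 0.24 Å too short. On the position of the saddle point: the blind forecast that the transition state would be central holds: the saddle point is central.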